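`C/[N:3]=[N+:7](\C)[N-:2]C(=O)C(F)(F)F.C[C:1]#[CH:4]`

What does swapping the methyl group on C1 of the alkyne for a cyanomethyl group do to the barrier of this cycloaddition?

Start with the drawings. The dipole `C/[N:3]=[N+:7](\C)[N-:2]C(=O)C(F)(F)F` has three nitrogens in a row: N3 carries a methyl group, the central N7 carries a methyl group and the formal positive charge, and N2 carries the trifluoroacetyl group and the formal negative charge. The alkyne of the methyl member is `[CH:4]#[C:1]C`, and that of the cyanomethyl member is `[CH:4]#[C:1]CC#N`. In both, C4 is the terminal carbon with its hydrogen, and C1 is the internal carbon that bears the varied group. The two new bonds are N3-C4 and N2-C1, and a five-membered ring closes. The change stands directly on C1, an atom that receives a new bond. The cyano group is attached to the methylene carbon next to C1.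

The forecaster reasoned that the cyano group could act on the triple bond only inductively across the methylene spacer. It reasoned that this pull should make C1 more electrophilic. The forecaster argued that the anionic N2 would then bond to C1 through a stronger interaction. The forecaster expected the cyanomethyl member to have the lower barrier. The forecaster judged that the spacer would limit the gap between the two members.

For the energies, the level is ωB97M-V/def2-TZVP//B3LYP-D3(BJ)/def2-SVP in the gas phase and the energies are given in electronic energy, unless something else is named; a barrier is counted from the separated molecules. On the direction of the change: the blind forecast that the cyanomethyl member would have the lower barrier holds: the barrier in electronic energy above the separated molecules at ωB97M-V/def2-TZVP//B3LYP-D3(BJ)/def2-SVP in the gas phase for the methyl member, 12.7 kcal/mol, is higher than that for the cyanomethyl member, 8.7 kcal/mol. In the calculation, the barrier in electronic energy above the separated molecules at ωB97M-V/def2-TZVP//B3LYP-D3(BJ)/def2-SVP in the gas phase of the cyanomethyl member lies 4.0 kcal/mol below that of the methyl member. The blind forecast of 1.5 kcal/mol for the gap by which the cyanomethyl member would lie below the other, both barriers taken in electronic energy above the separated molecules at ωB97M-V/def2-TZVP//B3LYP-D3(BJ)/def2-SVP in the gas phase, came out 2.5 kcal/mol too small.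

Now look at each transition state. For these structures, by bond order is meant the Wiberg bond order in the IAO basis, by charge the IAO charge, at B3LYP-D3(BJ)/def2-SVP. Along the path, the transition state is early in both members.

The varied group stands on C1. The bond to ask about next is N2-C1. N2-C1 at the transition state of the methyl member, 2.28 Å, is longer than that bond at the transition state of the cyanomethyl member, 2.20 Å. The other new bond and the reacting atoms come next: the two members are about the same in the N3-C4 distance, the charge on N3, the charge on N2 and the charge on C1, all at the transition state. Inside each member, N3-C4 at the transition state of the methyl member, 2.05 Å, is shorter than N2-C1, 2.28 Å, and N3-C4 at the transition state of the cyanomethyl member, 2.06 Å, is shorter than N2-C1, 2.20 Å. As for progress, at the transition state of the cyanomethyl member, N3-C4 and N2-C1 are about equally far along.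

Where does the step end? The ring products are `CC1=CN(C)N(C)N1C(=O)C(F)(F)F` and `CN1C=C(CC#N)N(C(=O)C(F)(F)F)N1C`. The reaction energy in electronic energy between the separate, relaxed molecules of the two sides at ωB97M-V/def2-TZVP//B3LYP-D3(BJ)/def2-SVP in the gas phase for the cyanomethyl member, -64.8 kcal/mol, is lower than that for the methyl member, -61.5 kcal/mol.

A second pair of barriers belongs here: the barrier in electronic energy above the separated molecules at B3LYP-D3(BJ)/def2-SVP in the gas phase for the cyanomethyl member, 2.1 kcal/mol, is lower than that for the methyl member, 6.0 kcal/mol.

And the N2-C1 distance at the transition state: how does it go with the barrier?

In this pair the lower barrier in electronic energy above the separated molecules at ωB97M-V/def2-TZVP//B3LYP-D3(BJ)/def2-SVP in the gas phase goes with the shorter N2-C1 distance at the transition state.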